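The two reactants `C=C[C:1](=O)[C:7](=[O:2])[NH:8]O` and `NC[C:1](=O)[C:7](=[O:2])[NH:8]O` share one framework. In each, C1 is a ketone carbon bonded to C7, and C7 carries the oxygen O2 and the nitrogen N8, which bears a hydroxyl group. They differ in the group on C1 alone: a vinyl group in the vinyl member, an aminomethyl group in the aminomethyl member. The two steps are written `C=C[C:1](=O)[C:7](=[O:2])[NH:8]O>>[O+:2]#[C-:7].C=C[C:1](=O)[NH:8]O` and `NC[C:1](=O)[C:7](=[O:2])[NH:8]O>>[O+:2]#[C-:7].NC[C:1](=O)[NH:8]O`. In both, N8-C1 forms, N8-C7 breaks, the bond between C1 and C7 breaks, and C7 departs with O2 as carbon monoxide. The varied group thus sits on an atom that gains one bond and loses another.

From the structures one would expect the vinyl group to be conjugated with the C1 carbonyl in the reactant. The forecaster reasoned that this conjugation would lower the reactant and leave C1 less electrophilic. It reasoned that the pyramidalizing C1 of the transition state could not draw on that conjugation as well. With no conjugation to lose, the aminomethyl group was expected to leave C1 more electrophilic. The forecaster concluded that the aminomethyl member would react more easily, and that the lost vinyl conjugation would be behind the size of the gap.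

Barriers are counted from the minimum at the reactant end of the path; unless something else is named they are given in electronic energy, in the gas phase, at ωB97M-V/def2-TZVP//B3LYP-D3(BJ)/def2-SVP. The blind forecast that the aminomethyl member would have the lower barrier holds: the barrier in electronic energy above the minimum at the reactant end of the path at ωB97M-V/def2-TZVP//B3LYP-D3(BJ)/def2-SVP in the gas phase for the vinyl member, 61.9 kcal/mol, is higher than that for the aminomethyl member, 54.9 kcal/mol. On the size of the difference, the blind forecast of 3.0 kcal/mol for the gap by which the aminomethyl member would lie below the other, both barriers taken in electronic energy above the minimum at the reactant end of the path at ωB97M-V/def2-TZVP//B3LYP-D3(BJ)/def2-SVP in the gas phase, came out 4.0 kcal/mol too small. From the vinyl member to the aminomethyl member, the barrier in electronic energy above the minimum at the reactant end of the path at ωB97M-V/def2-TZVP//B3LYP-D3(BJ)/def2-SVP in the gas phase of the aminomethyl member lies 7.0 kcal/mol below that of the vinyl member.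

Bond orders are Wiberg bond orders in the IAO basis and charges are IAO charges, at B3LYP-D3(BJ)/def2-SVP. The transition state is central in both members. The group on C1 directs attention to the two bonds at that atom. For the forming bond and the charges beside it, the two members are about the same in the N8-C1 distance, the charge on C1 and the charge on N8, all at the transition state. The bond that ties C7 to the substituted carbon is the next question. In the calculation, C1-C7 at the transition state of the aminomethyl member, 1.53 Å, is shorter than C7-C1 at the transition state of the vinyl member, 1.58 Å. For the two bonds at C1, at the transition state of the vinyl member, C7-C1 is less advanced than N8-C1, and N8-C1 is further along than C1-C7 at the transition state of the aminomethyl member.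

The other breaking bond, N8-C7, stands on C7, the atom next to C1. N8-C7 at the transition state of the aminomethyl member, 1.78 Å, is shorter than that bond at the transition state of the vinyl member, 1.84 Å. Within each member, N8-C7 is further along than C7-C1 at the transition state of the vinyl member, and at the transition state of the aminomethyl member, N8-C7 is further along than C1-C7. Both breaking bonds meet at C7. The charge on C7 at the transition state of the vinyl member, 0.38 e, is more negative than that at the transition state of the aminomethyl member, 0.42 e.

The step ends in carbon monoxide and `C=CC(=O)NO` or `NCC(=O)NO`. The reaction energy in electronic energy between the minima at the two ends of the path at ωB97M-V/def2-TZVP//B3LYP-D3(BJ)/def2-SVP in the gas phase for the vinyl member, 1.7 kcal/mol, is higher than that for the aminomethyl member, -4.8 kcal/mol.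

Which bond length at the transition state goes with the barrier in this pair? In this pair the lower barrier in electronic energy above the minimum at the reactant end of the path at ωB97M-V/def2-TZVP//B3LYP-D3(BJ)/def2-SVP in the gas phase goes with the shorter N8-C7 distance at the transition state.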